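In the reaction `N#C[C:4]([CH:7]=[CH2:9])=[CH2:6].N#C[C:8]#[C:3]C#N>>N#C[C:4]1=[CH:7][CH2:9][C:8](C#N)=[C:3](C#N)[CH2:6]1`, cyano groups sit on three of the reacting carbons: one on C4 of the diene, and one on each of the alkyne carbons C8 and C3. As drawn, from left to right, this step is a Diels-Alder reaction with an alkyne as the dienophile.

The diene `[CH2:9]=[CH:7][C:4](=[CH2:6])C#N` has two carbon-carbon double bonds, C4-C6 and C9-C7, linked by the single bond C7-C4. C6 and C9 are its methylene ends, each carrying two hydrogens, while C7 carries one hydrogen and C4 carries the cyano group. The alkyne `N#C[C:8]#[C:3]C#N` has the triple bond C8-C3, and its two carbons carry no hydrogen. Its two ends bear the same group, so both ways of joining the partners lead to one and the same constitution. The cyano groups stand directly on reacting atoms, and their carbon-nitrogen triple bonds stay as drawn.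

Two bonds form, C9-C8 and C6-C3, each from a methylene end of the diene to an alkyne carbon. C9-C7 drops to a single bond, and so does C4-C6. C7-C4 rises to a double bond, and C8-C3 drops from a triple to a double bond. At the saddle point, the reacting atoms C9, C8, C3, C6, C4 and C7 form a ring of six atoms.

New in the product `N#C[C:4]1=[CH:7][CH2:9][C:8](C#N)=[C:3](C#N)[CH2:6]1` is a six-membered carbocycle whose double bonds, C7-C4 and C8-C3, are separated on either side by the ring methylene carbons C9 and C6. C7 bears its hydrogen, and C4, C8 and C3 each bear a cyano group.

Electronic energies in the gas phase, barriers from the separated molecules; both levels on geometries from B3LYP-D3(BJ)/def2-SVP. This step's barrier is 13.8 kcal/mol at B3LYP-D3(BJ)/def2-SVP and 15.5 kcal/mol at B3LYP-D3(BJ)/def2-TZVP: it moves by +1.7 kcal/mol. Its class, 78 steps computed alike, has a median of +2.5 kcal/mol for that change, with eight of ten from +1.6 kcal/mol to +3.1 kcal/mol: this step lies inside that span. In eight of ten or more of these steps the class's median, added to the barrier at B3LYP-D3(BJ)/def2-SVP, gave the barrier at B3LYP-D3(BJ)/def2-TZVP to within 0.9 kcal/mol: on a next step of the class computed alike allow for that much. On this step itself 13.8 kcal/mol with the median added gives 16.3 kcal/mol, 0.8 kcal/mol from the 15.5 kcal/mol at B3LYP-D3(BJ)/def2-TZVP: within that allowance.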